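`Clc1ccc([C:1]#[N+:2][S-:3])cc1.CS[C:9]#[C:7]C`

Two bonds have to be made in this step, C1-C9 and S3-C7, and you can read both off the reaction as drawn: `Clc1ccc([C:1]#[N+:2][S-:3])cc1.CS[C:9]#[C:7]C>>CS[c:9]1[c:1](-c2ccc(Cl)cc2)[n:2][s:3][c:7]1C`. As drawn, from left to right, this step is a 1,3-dipolar cycloaddition of a nitrile sulfide to an alkyne.

Let us take the left-hand side apart. What is `[S-:3][N+:2]#[C:1]c1ccc(Cl)cc1`? Look at its chain of three atoms: C1 is triply bonded to N2, and N2 is bonded to S3. The drawing puts a formal plus charge on N2 and a formal minus charge on S3. That chain is the nitrile sulfide. And its partner, `C[C:7]#[C:9]SC`? That is the alkyne, with C9 and C7 joined by a triple bond.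

Now, what sits on the reacting atoms? C1 carries a phenyl ring, and that ring has a chlorine para to C1. N2 and S3 carry no group at all. On the alkyne, C9 carries a methylthio group, attached through its sulfur, and C7 carries a plain methyl group. So each end of the alkyne has a different group on it, and you should note which end meets which atom of the chain.

Which atom goes where? C1 bonds to C9, which joins the aryl-bearing carbon to the carbon bearing the methylthio group. S3 bonds to C7, the carbon bearing the methyl group. Follow the atoms round: C9, C1, N2, S3, C7, and back to C9. The new bond S3-C7 closes the ring.

Does any bond break? As drawn, none does. C1-N2 and C9-C7 both go from a triple bond on the left to a ring bond on the right.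

What do you get? The product is `CS[c:9]1[c:1](-c2ccc(Cl)cc2)[n:2][s:3][c:7]1C`. It has a five-membered ring of three carbons, one nitrogen and one sulfur. Every group stays where it was: the chlorophenyl group on C1, the methylthio group on C9, the methyl group on C7, with N2 and S3 bare in the ring.

A bond's progress is the share made of its change in Wiberg bond order from end to end of the path; the energies, electronic, in the gas phase, at B3LYP-D3(BJ)/def2-SVP, count from the complex of the two partners. The step has a barrier of 17.4 kcal/mol and a reaction energy of -68.8 kcal/mol. The saddle point in numbers: C1-C9 2.36 Å (bond order 0.21) and S3-C7 2.67 Å (bond order 0.24). The 205 steps of its class, computed alike, have a median of 18% for how far the two forming bonds have come at the saddle point, and eight of ten lie between 16% and 20%; here it is 19% on the mean: this step lies at the upper edge of that span, within a point of its end. Up to a reaction energy of -75.4 kcal/mol, their median, these steps make up the more downhill half, with saddle points at a median of 17%; the other half at 19%: in this class the bonds have come less far at the saddle points of the more downhill steps; this step is of the less downhill half. Beside two other classes computed alike, from the most downhill on, each with its median reaction energy and the median of how far the bonds have come at its saddle points: this step's own class, 205 steps: -75.4 kcal/mol, 18%; 68 steps of the kind a [2+2] cycloaddition of two ketenes to a cyclobutane-1,3-dione: -27.8 kcal/mol, 39%; 508 steps of the kind a [1,5]-sigmatropic hydrogen shift: -3.4 kcal/mol, 49%. On a next step of this step's class allow for 2 points to either side of the class's median: eight of ten or more of its steps lie within that; less far the more downhill that next step is. With the geometries unchanged, a better level, ωB97M-V/def2-TZVP, gives this step a reaction energy of -77.7 kcal/mol. At ωB97M-V/def2-TZVP the median reaction energy for this step's class would be about -83 kcal/mol in place of -75.4 kcal/mol.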